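`COC(=O)[c:3]1c(=O)o[cH:4][cH:2][cH:9]1.C[C:1](C)=[CH2:8]`

Take two bonds, C3-C1 and C4-C8, and look for the atoms that will carry them in the reaction as drawn: `COC(=O)[c:3]1c(=O)o[cH:4][cH:2][cH:9]1.C[C:1](C)=[CH2:8]>>COC(=O)[C@@:3]12C(=O)O[C@@H:4]([CH:2]=[CH:9]1)[CH2:8][C:1]2(C)C`. As drawn, from left to right, this step is a Diels-Alder reaction of a 2-pyrone with an alkene. What do you have on the left? The pyrone is a six-membered ring of five carbons and one oxygen, and that oxygen stands between C4 and the ring's carbonyl carbon. C3 is the neighbour of that carbonyl carbon on the other side, and it carries a methyl ester group. C4 carries one hydrogen, and so do C2 and C9, the two carbons that link C4 to C3. The partner is an alkene of four carbons: C8 is a methylene end, and C1 bears two methyl groups. And on the right? You have one molecule, a bridged bicyclic lactone. Which bonds are new? C3-C1 forms and C4-C8 forms, and these are the two bonds that the drawing adds. Which are gone? None of the drawn bonds breaks. What you read off instead is a change of order: C3-C9 drops to a single bond, C2-C4 drops to a single bond, and C1-C8 drops to a single bond, while C9-C2 rises to a double bond. How are the atoms joined now? C3 and C4 are the bridgeheads, and three bridges of two atoms each run between them: C9 and C2, C1 and C8, and the carbonyl carbon with the ring oxygen. The comparison is of electronic energies in the gas phase; the two levels differ in how the energy is computed, not in the structures: the geometries are those of B3LYP-D3(BJ)/def2-SVP; by reaction energy is meant the difference between the separate, relaxed molecules of the two sides. For this step the calculation gives a reaction energy of -24.7 kcal/mol at M06-2X/def2-TZVP and of -28.8 kcal/mol at ωB97M-V/def2-TZVP: the reaction energy shifts by -4.1 kcal/mol. Over 317 counted steps of this class, the same change of level shifts the reaction energy by -4.1 kcal/mol in the median, by -4.7 kcal/mol to -3.5 kcal/mol in eight of ten; this step, one of those counted, lies inside that span. With a further step of this class in hand, the estimate of the reaction energy at ωB97M-V/def2-TZVP is the value at M06-2X/def2-TZVP less 4.1 kcal/mol, usually to within 0.6 kcal/mol, that span's farthest reach from its median; the margin is on the shift between the two levels alone, not on how accurate either level is. Worked on this step, -24.7 kcal/mol less 4.1 kcal/mol makes -28.8 kcal/mol: the value at ωB97M-V/def2-TZVP, to the tenth.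

How often such an estimate holds was counted on some computed cases of the class; for further cases it may hold less often.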